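Two molecules go in on both paths, `CC(=O)/[CH:1]=[N+:9](/C)[O-:6]` and `c1cc([C:8]#[CH:5])ccn1`, and a sceptic begins by asking what can differ between the paths when the starting structures do not. In the first molecule, C1 is doubly bonded to N9, which carries a formal positive charge, a methyl group and O6, with its formal negative charge. C1 also carries an acetyl group. In the second molecule, C8 and C5 are joined by a triple bond. C8 carries the pyridine ring, and C5 carries a hydrogen. The two carbons of the triple bond are not alike, and that is where the fork lies: each of them can end up bonded to C1 or to O6.

The substituted carbon at carbon path is drawn as `CC(=O)/[CH:1]=[N+:9](/C)[O-:6].c1cc([C:8]#[CH:5])ccn1>>CC(=O)[C@@H:1]1[N:9](C)[O:6][CH:5]=[C:8]1c1ccncc1`. Two bonds form, C1-C8 and O6-C5, and the product is `CC(=O)[C@H]1C(c2ccncc2)=CON1C`. The substituted carbon at oxygen path is drawn as `CC(=O)/[CH:1]=[N+:9](/C)[O-:6].c1cc([C:8]#[CH:5])ccn1>>CC(=O)[C@H:1]1[N:9](C)[O:6][C:8](c2ccncc2)=[CH:5]1`. Two bonds form here as well, C1-C5 and O6-C8, and the product is `CC(=O)[C@@H:1]1[CH:5]=[C:8](c2ccncc2)[O:6][N:9]1C`. In both drawings C1-N9 drops to a single bond, the triple bond between C8 and C5 drops to a double bond, and a five-membered ring closes. The drawings leave the real questions open. How far apart are the reacting atoms at each transition state? How far has each new bond come there? What barrier does each path have, and can the calculation tell the two apart at all?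

Take the substituted carbon at carbon path. At its transition state the reacting atoms form a ring of five atoms, and the carbonyl group on C1 is s-trans. What are the two distances across that ring? The optimised structure has C1-C8 at 2.34 Å and O6-C5 at 1.92 Å at the transition state of the substituted carbon at carbon path. A distance alone leaves open how much bond is present, and a bond order is needed to answer that. The bond orders are of Wiberg's kind, in the IAO basis, at B3LYP-D3(BJ)/def2-SVP. On that measure, C1-C8 stands at 26% of its change in bond order at the transition state of the substituted carbon at carbon path, and O6-C5 stands at 38% of its change in bond order.

The substituted carbon at oxygen path faces the same two questions, and its transition state is also s-trans with a ring of five reacting atoms. Its optimised structure has C1-C5 at 2.13 Å and O6-C8 at 2.16 Å at the transition state of the substituted carbon at oxygen path. For the bond orders, C1-C5 stands at 36% of its change in bond order, and O6-C8 stands at 27% of its change in bond order.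

None of this gives a height yet. What does it take to reach each saddle point from the shared pair of molecules? Here the level is ωB97M-V/def2-TZVP//B3LYP-D3(BJ)/def2-SVP in the gas phase, energies are told in electronic energy and a barrier is measured from the separated molecules, save where something else is named. In the calculation, the barrier in electronic energy above the separated molecules at ωB97M-V/def2-TZVP//B3LYP-D3(BJ)/def2-SVP in the gas phase on the substituted carbon at carbon path, 11.9 kcal/mol, and that on the substituted carbon at oxygen path, 11.2 kcal/mol, are about the same.

Can a gap of that size carry a verdict? The barrier in electronic energy above the separated molecules at ωB97M-V/def2-TZVP//B3LYP-D3(BJ)/def2-SVP in the gas phase of the substituted carbon at oxygen path and that of the substituted carbon at carbon path lie 0.7 kcal/mol apart, which counts as about the same. As for a verdict, the substituted carbon at oxygen path and the substituted carbon at carbon path lie too close to name a winner.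

Does the place of the saddle point along each path tell them apart? The transition state is early in both paths. And the products? As drawn, they differ in whether the carbon with the pyridine ring is bonded to C1 or to O6. For these two products, the reaction energy in electronic energy between the separate, relaxed molecules of the two sides at ωB97M-V/def2-TZVP//B3LYP-D3(BJ)/def2-SVP in the gas phase on the substituted carbon at carbon path, -50.7 kcal/mol, and that on the substituted carbon at oxygen path, -51.3 kcal/mol, are about the same.

One check remains: what do the barriers look like at the level used for the geometries? The barrier in electronic energy above the separated molecules at B3LYP-D3(BJ)/def2-SVP in the gas phase on the substituted carbon at carbon path, 7.7 kcal/mol, and that on the substituted carbon at oxygen path, 7.4 kcal/mol, are about the same.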